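The ylide `CC(=O)/[CH:5]=[N+:6](\C)[CH2-:1]` carries an acetyl group on C5, and C5 is joined to N6 by the double bond as drawn. N6 bears a methyl group and a positive formal charge. Its other neighbour, C1, is a methylene end with a negative formal charge, and C1 and C5 are the atoms on either side of N6. The alkene `CO/[CH:2]=[CH:3]/C` has a methoxy group on C2 and a methyl group on C3, the two atoms of its double bond. The product drawn is `CO[C@H:2]1[C@H:5](C(C)=O)[N:6](C)[CH2:1][C@@H:3]1C`.

The product holds a five-membered ring with one nitrogen atom, and it carries no formal charge as drawn. C5-C2 forms between the carbon with the acetyl group and the carbon with the methoxy group. C1-C3 forms between the methylene end and the carbon with the methyl group. C2-C3 and C5-N6 each drop to a single bond. The acetyl, methoxy and methyl groups stay on the atoms that carry them in the reactants.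

The step drawn here, read from left to right, is a 1,3-dipolar cycloaddition of an azomethine ylide to an alkene.

The transition state in the calculation is endo, with the acetyl carbonyl group s-cis to the reacting C5-N6 double bond. Endo and exo go by the alkene's methyl group here, and not by its ether group. What is open is where that transition state lies on the path and how high it stands.

The path needs two conventions. Unless something else is named, an energy here is an electronic energy at B3LYP-D3(BJ)/def2-SVP in the gas phase and a barrier is counted from the complex of the two partners. The bond orders are of Wiberg's kind, in the IAO basis.

Where does the transition state lie? 40% of the stretch of the path in which the bonds change lies before the transition state. The bonds to look at are C5-C2 and C1-C3. 40% of the way along the stretch of the path in which the bonds change, the electronic energy at B3LYP-D3(BJ)/def2-SVP in the gas phase lies 11.5 kcal/mol above the complex of the two partners; C5-C2 measures 2.48 Å (bond order 0.24), C1-C3 measures 2.19 Å (0.38).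

How high is the climb to it? The calculation gives a barrier that comes to 11.5 kcal/mol above the complex of the two partners, in electronic energy at B3LYP-D3(BJ)/def2-SVP in the gas phase. Beside it stands a barrier that comes to 14.4 kcal/mol above the complex of the two partners, in electronic energy at ωB97M-V/def2-TZVP//B3LYP-D3(BJ)/def2-SVP in the gas phase.

Is this transition state early or late? Early or late is judged here by the bond orders: on average the two forming bonds have come 33% of their way at the transition state (early under 40%, late over 60%), which makes it early; the place on the way, in per cent of the stretch, is a second measure. Along the path the bonds change in one stage.

The same two bonds stay in view beyond the transition state. What do C5-C2 and C1-C3 measure toward the close of the stretch? 98% of the way along the stretch of the path in which the bonds change, the electronic energy at B3LYP-D3(BJ)/def2-SVP in the gas phase lies 23.5 kcal/mol below the complex of the two partners; C5-C2 measures 1.76 Å (bond order 0.83), C1-C3 measures 1.56 Å (0.96). The point at 98% of that stretch is not the path's end: its energy stands 9.3 kcal/mol above the minimum at the product end of the path. The calculation finds a reaction energy that comes to -32.8 kcal/mol between the minima at the two ends of the path, in electronic energy at B3LYP-D3(BJ)/def2-SVP in the gas phase. This step's reaction energy is better taken from ωB97M-V/def2-TZVP, which on the same geometries gives -42.0 kcal/mol.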